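Question: what barrier does the step `O=[CH:9][C@:2]1([CH2:6][OH:3])CN1>>C1N[C:2]1=[CH2:6].O=[CH:9][OH:3]` have, and what margin belongs on a further step of its class?

C2 is a ring carbon that bears no hydrogen: it carries a formyl group through C9 and a hydroxymethyl group through C6, and its other two bonds lie in a three-membered ring with a methylene carbon and a nitrogen that bears one hydrogen. A carbon-oxygen bond forms, a carbon-carbon bond breaks, a carbon-oxygen bond breaks and a carbon-carbon single bond becomes a double bond: this pattern the step shares with the other members of its class, steps that start from one molecule, all from two public data sets, all recomputed at one level. The class takes in which changing bonds share an atom and leaves out all else in a structure; in size the members go up to 10 non-hydrogen atoms.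

The reactant `O=[CH:9][C@:2]1([CH2:6][OH:3])CN1` is an aziridine with both substituents on C2, which is drawn as a stereocentre. C9 is an aldehyde carbon: besides C2 it bears one hydrogen and a doubly bonded oxygen. C6 is a methylene carbon between C2 and the hydroxyl oxygen O3. The labelled atoms make up an open chain as drawn, O3, C6, C2, C9, with O3 and C9 at its two ends. O3-C9 forms, C2-C9 breaks, O3-C6 breaks and C6-C2 rises to a double bond. At the saddle point these reacting atoms form a ring of four atoms. Two molecules result: `[CH2:6]=[C:2]1CN1`, where C2 now bears C6 as an exocyclic methylene end, and `O=[CH:9][OH:3]`, formic acid, where C9 now bears the hydroxyl oxygen O3.

The two barriers are taken from the minimum at the reactant end of the path; one level serves throughout, B3LYP-D3(BJ)/def2-SVP, for geometries and harmonic frequencies too; free energies are for an ideal gas at 1 atm, 298.15 K; in this class one molecule passes through the saddle point. A Gibbs free energy of activation adds to the electronic barrier the changes in zero-point energy, thermal enthalpy and, times minus the temperature, entropy. This step has an electronic barrier of 69.1 kcal/mol; in free energy it stands at 67.2 kcal/mol: a correction of -1.9 kcal/mol. Over 325 counted steps of the class: a median correction of -2.8 kcal/mol, -4.6 kcal/mol to -1.5 kcal/mol for four in five; this step's correction lies inside that range. An estimate for a further step of the class: its electronic barrier with 2.8 kcal/mol taken off, give or take 1.8 kcal/mol; at least four counted steps in five bear that out. Here: 69.1 kcal/mol less 2.8 kcal/mol leaves 66.3 kcal/mol, against 67.2 kcal/mol computed: 0.9 kcal/mol apart, inside the margin.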